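`C=CC[N:8]=[N+:7]=[N-:1].COCC[C:3]#[CH:6]>>C=CC[n:8]1[n:7][n:1][c:3](CCOC)[cH:6]1`

`C=CC[N:8]=[N+:7]=[N-:1].c1cc(C[C:3]#[CH:6])co1>>C=CC[n:8]1[n:7][n:1][c:3](Cc2ccoc2)[cH:6]1`

As drawn, from left to right, either reaction is a 1,3-dipolar cycloaddition of an azide to an alkyne.

One thing changes between the two structures: the methoxymethyl member has a methoxymethyl group where the 3-furyl member has a 3-furyl group. The azide is the same in both, allyl azide, with its nitrogen chain running N8, N7, N1 and the allyl group on N8. The partner in both is a terminal alkyne: C6 is the end carbon and carries the hydrogen, and C3 is the inner alkyne carbon. C3 carries a methylene, and that methylene carries the changed group. The group therefore sits further off, one atom beyond the neighbour of a reacting carbon. The methoxymethyl group is an ether side chain. The 3-furyl group is a five-membered ring with one oxygen, attached through a ring carbon. In both reactions two bonds form, N8-C6 and N1-C3, and no bond breaks as drawn. The new bonds close a ring through N8, N7, N1, C3 and C6. Each product is a five-membered triazole with three adjacent nitrogens. The allyl group stays on N8, C6 keeps its hydrogen, and C3 keeps the methylene with its group.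

Which barrier is the lower is said only for gaps over 1.0 kcal/mol; the energies at both levels rest on the geometries optimised at B3LYP-D3(BJ)/def2-SVP; both members' barriers are counted from the separated molecules; the barriers are given in electronic energy, in the gas phase.

At M06-2X/def2-TZVP, the methoxymethyl member has a barrier of 23.1 kcal/mol and the 3-furyl member one of 21.8 kcal/mol; the 3-furyl member's is the lower by 1.3 kcal/mol.

The barriers at ωB97M-V/def2-TZVP are 20.8 kcal/mol for the methoxymethyl member and 19.4 kcal/mol for the 3-furyl member: the 3-furyl member has the lower barrier, by 1.4 kcal/mol.

Between M06-2X/def2-TZVP and ωB97M-V/def2-TZVP the two barriers move by -2.3 kcal/mol (the methoxymethyl member) and -2.4 kcal/mol (the 3-furyl member); taken as the 3-furyl member's barrier less the methoxymethyl member's, the gap is -1.3 kcal/mol at M06-2X/def2-TZVP and -1.4 kcal/mol at ωB97M-V/def2-TZVP, a move of 0.1 kcal/mol.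

For the 510 pairs counted in this class, which 385 reactions make up, barriers move by 2.6 kcal/mol in the median, gaps by 0.1 kcal/mol, each taken without its sign; in eight of ten pairs the gap moves by 0.3 kcal/mol at most; where the gap is called at M06-2X/def2-TZVP, in 275 pairs, the order holds at ωB97M-V/def2-TZVP in 258, turns in none and is too close to call in 17; the count takes in this pair too.

Where a further pair of the class comes in, the estimate of the gap at ωB97M-V/def2-TZVP is the gap at M06-2X/def2-TZVP, to within 0.3 kcal/mol in eight cases of ten; a single barrier is another matter: its median move, 2.6 kcal/mol, is at least twice the gap's, 0.1 kcal/mol; these numbers are on the change of level alone, not on how true either level is.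

The gap of this pair moves by 0.1 kcal/mol, which lies within the 0.3 kcal/mol that covers eight cases of ten; and the order stands: the lower barrier is the 3-furyl member's at M06-2X/def2-TZVP and at ωB97M-V/def2-TZVP.

How often such an estimate holds was counted on some computed cases of the class; for further cases it may hold less often.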